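The forecaster looked at two rings and thought at once of a single step that would join them. Let us write that step on the board: `Br[c:2]1[cH:7][cH:6]o[cH:5]1.O=C1C=CC(=O)[CH:8]=[C:9]1Br>>O=C1C=CC(=O)[C@H:8]2[C@@H:6]3O[C@@H:5]([C:2](Br)=[CH:7]3)[C@@:9]12Br`. The step drawn here, read from left to right, is a Diels-Alder reaction. Let us also name the molecules: partner A is `Br[c:2]1[cH:7][cH:6]o[cH:5]1`, which bears C2, C5, C6 and C7, and partner B is `O=C1C=CC(=O)[C:9](Br)=[CH:8]1`, which bears C8 and C9.

We read the drawing together. C5 and C6 are the two carbons bonded to the ring oxygen of partner A. C8 and C9 are the doubly bonded pair of partner B. C6-C8 and C5-C9 are the two bonds that form. C7-C2 rises to a double bond. C6-C7 drops to a single bond, C2-C5 drops to a single bond, and C8-C9 drops to a single bond. The reacting atoms form a ring of six atoms, and the path on our board is the endo one. C9 carries a bromine. C5 stands next to C2, which carries the other bromine. C6 and C8 each carry a hydrogen.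

The forecaster reasoned from those substituents. It reasoned that C5-C9 would bring the two bromine-bearing positions into close contact. It expected that end of the pair to be the more polarized one. The forecaster concluded that C5-C9 should be clearly the longer distance at the transition state. It expected a shorter C6-C8 between the two hydrogen-bearing carbons.

Now the height of the climb. The forecaster thought partner B strongly electron-poor. It thought the bromine on partner A would pull a little density out of that ring. It reasoned that partner A would give up the stabilization of its ring, and that this would keep the barrier from being low. It expected the bromine at C9 to add a further cost.

One question remains on the board, the position of the transition state along the path. The forecaster reasoned that a mildly exothermic reaction should have a transition state that is not early. The forecaster concluded that the transition state would be central.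

Now we open the calculation and take the saddle point, starting with the contact between the two hydrogen-bearing carbons. The optimised structure has C6-C8 at 1.97 Å at the transition state. The forecast of 2.15 Å for C6-C8 came out 0.18 Å too long. We move across to the bromine end of the ring, where the same structure has C5-C9 at 2.20 Å. The forecast of 2.55 Å for C5-C9 came out 0.35 Å too long. For scale, we write beside them C6-C8 at 1.57 Å at the product end of the path and C5-C9 at 1.57 Å.

Lengths are one ruler, and we want a second one. For that second ruler, bond orders are Wiberg bond orders in the IAO basis and charges are IAO charges. The two new contacts carry a C6-C8 bond order of 0.51 at the transition state and a C5-C9 bond order of 0.38. Inside the ring of partner A we find a C7-C2 bond order of 1.56, a C6-C7 bond order of 1.20 and a C2-C5 bond order of 1.25. Partner B contributes a C8-C9 bond order of 1.30. Let us put these on a common scale: C6-C8 has made 55% of its change in bond order, and C5-C9 has made 41% of its change in bond order. On average the two forming bonds stand at 48% of their change in bond order, and the calculation reports a synchronicity of 0.85 at the transition state. Along the whole path, the path runs in one stage. That brings us to the look of the saddle point: the blind forecast that the transition state would be central holds: the transition state is central.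

What about the electrons moving between the two molecules? In the computed structure, partner A has given up 0.23 e of charge at the transition state, and partner B has taken up 0.23 e of charge at the transition state. We can set the separate molecules next to that. Partner A has the HOMO of partner A at -6.5 eV at B3LYP-D3(BJ)/def2-SVP and the LUMO of partner A at -0.2 eV at B3LYP-D3(BJ)/def2-SVP. Partner B has the HOMO of partner B at -7.7 eV at B3LYP-D3(BJ)/def2-SVP and the LUMO of partner B at -3.9 eV at B3LYP-D3(BJ)/def2-SVP. Pairing them across the board, the gap from the HOMO of partner A to the LUMO of partner B at B3LYP-D3(BJ)/def2-SVP, 2.6 eV, is smaller than the gap from the HOMO of partner B to the LUMO of partner A at B3LYP-D3(BJ)/def2-SVP, 7.6 eV.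

We come to the energies, and we fix the convention once: here the level is B3LYP-D3(BJ)/def2-SVP in the gas phase, energies are told in electronic energy and a barrier is measured from the separated molecules, save where something else is named. For the whole step, the calculation arrives at a reaction energy that comes to -7.8 kcal/mol in electronic energy between the separate, relaxed molecules of the two sides at B3LYP-D3(BJ)/def2-SVP in the gas phase. Next we ask what it costs to bend each molecule into its saddle-point shape, and here the electronic distortion energy of partner A at B3LYP-D3(BJ)/def2-SVP in the gas phase, 25.1 kcal/mol, is larger than that of partner B, 16.6 kcal/mol. Against that bending stands an electronic interaction energy of -28.8 kcal/mol between the two distorted partners at the transition state at B3LYP-D3(BJ)/def2-SVP in the gas phase.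

We still need the height itself, and we gather the entries on the board. One entry is a barrier that comes to 17.0 kcal/mol in electronic energy above the separated molecules at B3LYP-D3(BJ)/def2-TZVP//B3LYP-D3(BJ)/def2-SVP in the gas phase. Another is a barrier that comes to 13.1 kcal/mol in electronic energy above the separated molecules at M06-2X/6-31G(d)//B3LYP-D3(BJ)/def2-SVP in the gas phase. A third is a barrier that comes to 19.0 kcal/mol in electronic energy above the separated molecules at ωB97X-D/def2-TZVP//B3LYP-D3(BJ)/def2-SVP in the gas phase. The entry we started out to find is a barrier that comes to 13.0 kcal/mol in electronic energy above the separated molecules at B3LYP-D3(BJ)/def2-SVP in the gas phase. The blind forecast of 17.0 kcal/mol for the barrier in electronic energy above the separated molecules at B3LYP-D3(BJ)/def2-SVP in the gas phase came out 4.0 kcal/mol too high.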